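Notes to self on the ring contraction `N/C=[C:7]1/[O+]=[C-:1][N:4]1N>>N/C=[C:7]1/O/[C:1]1=[N:4]/N`.

The forecaster thought of C1 as the place to start, and it pictured that carbon as a two-coordinate centre that would carry both a filled and an empty orbital. Read off the drawing: the reactant `N/C=[C:7]1/[O+]=[C-:1][N:4]1N` is a four-membered ring made of C1, N4, C7 and the positively charged oxygen. C1 carries the formal negative charge and sits between the oxygen and N4. C7 is bonded to the oxygen and to N4, and it holds the exocyclic double bond to the carbon that bears an amino group. N4 carries an amino group of its own. In the step C1-C7 forms and C7-N4 breaks. C1-N4 rises to a double bond, and the double bond between C1 and the oxygen drops to a single bond. The product `N/C=[C:7]1/O/[C:1]1=[N:4]/N` is therefore a three-membered ring of C1, C7 and the oxygen, uncharged as drawn.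

Now the forecaster's chain of thought, kept short. The forecaster reasoned that a charge-separated reactant should lie high in energy, and it expected the neutral product to lie well below it. The forecaster argued that the amino group on the exocyclic double bond would push electron density toward C7, and that this should ease the move of C7 from N4 to C1. The amino group on N4 was expected to help the nitrogen on its way to an imine. The forecaster assumed that an insertion of this kind would need only a low activation. It reasoned that C1 and C7 would start close to each other across the ring, so that the atoms should have to move only a short way. From this the forecaster concluded that the barrier would be low. It expected a saddle point where C1-C7 would still be long and C7-N4 only moderately stretched. It guessed that the transition state would come early on the path.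

On to the computed geometry. The three reacting atoms C1, C7 and N4 make up the ring of the transition state, and the path has a single stage. The optimised saddle point carries a single imaginary frequency of 447i cm-1. For the new carbon-carbon contact the structure has C1-C7 measuring 1.58 Å at the transition state, against C1-C7 measuring 1.40 Å at the product end of the path. The blind forecast of 1.95 Å for C1-C7 at the transition state came out 0.37 Å too long. The carbon-nitrogen bond that opens starts with C7-N4 measuring 1.40 Å at the reactant end of the path, and the saddle point has C7-N4 measuring 1.81 Å at the transition state. On that distance, the forecast of 1.72 Å for C7-N4 came out 0.09 Å too short, which counts as a hit. A look at the imaginary mode: of the stretching of the two forming and breaking bonds in the imaginary mode, C7-N4 makes up 83%.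

Next question: how far along are the bonds? A convention for my later self: bond orders are Wiberg bond orders in the IAO basis and charges are IAO charges, at B3LYP-D3(BJ)/def2-SVP. The analysis of the saddle point yields a bond order of 0.61 for C1-C7 at the transition state and a bond order of 0.45 for C7-N4. The bond that stays in place has a bond order of 1.26 for C1-N4. Put as progress, C1-C7 stands at 57% of its change in bond order, and C7-N4 stands at 60% of its change in bond order. On average the two forming and breaking bonds stand at 59% of their change in bond order. As to where the saddle point sits on the path, the blind forecast that the transition state would be early does not hold: this is a central transition state.

Last, the energies. Convention again: unless something else is named, an energy here is an electronic energy at ωB97M-V/def2-TZVP on geometries from B3LYP-D3(BJ)/def2-SVP in the gas phase, and a barrier is counted from the minimum at the reactant end of the path. From end to end the calculation finds a reaction energy in electronic energy between the minima at the two ends of the path at ωB97M-V/def2-TZVP//B3LYP-D3(BJ)/def2-SVP in the gas phase that comes to -6.9 kcal/mol. What does the climb cost? One other functional, on the same geometries, returns a 43.9 kcal/mol barrier in electronic energy above the minimum at the reactant end of the path at M06-2X/def2-TZVP//B3LYP-D3(BJ)/def2-SVP in the gas phase. The reference number for these notes is a 46.1 kcal/mol barrier in electronic energy above the minimum at the reactant end of the path at ωB97M-V/def2-TZVP//B3LYP-D3(BJ)/def2-SVP in the gas phase. The blind forecast of 15.0 kcal/mol for the barrier in electronic energy above the minimum at the reactant end of the path at ωB97M-V/def2-TZVP//B3LYP-D3(BJ)/def2-SVP in the gas phase came out 31.1 kcal/mol too low.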